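`C[C@@H]1[C@@H](C(F)(F)F)[C@H:4]2[CH:8]=[N:2][C@:3]1(C)[N:1]=[N:7]2>>C[C@@H]1[C@@H](C(F)(F)F)[CH:4]=[CH:8][N:2]=[C:3]1C.[N:7]#[N:1]`

`C[C@H]1[C@H](C=O)[C@@H:4]2[CH:8]=[N:2][C@@:3]1(C)[N:1]=[N:7]2>>C[C@H]1[C@H](C=O)[CH:4]=[CH:8][N:2]=[C:3]1C.[N:7]#[N:1]`

Taken from left to right as drawn, each of the two reactions is a retro-Diels-Alder loss of dinitrogen from the bridged adduct of an azine and an alkene or allene.

The trifluoromethyl member and the formyl member share one skeleton on the left-hand side: a bicycle with bridgehead carbons C3 and C4, joined by three bridges of two atoms each. In one bridge N1 and N7 are double-bonded to each other, in the second C8 and N2 are double-bonded to each other, and the third is a pair of saturated carbons. On the right-hand side of each reaction stand two molecules: dinitrogen, built from N1 and N7, and a six-membered ring with N2 as its one nitrogen atom. C3-N1 and N7-C4 break. N1-N7 rises to a triple bond. C3-N2 rises to a double bond, and so does C4-C8, while C8-N2 drops to a single bond. The one group that differs is a trifluoromethyl group in the trifluoromethyl member and a formyl group in the formyl member. On both sides of each reaction it sits on the saturated ring carbon bonded to C4. One carbon therefore stands between the group and C4, on the left-hand side and on the right-hand side alike.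

What is compared throughout is the electronic reaction energy in the gas phase; the same structures, those optimised at B3LYP-D3(BJ)/def2-SVP, are used at both levels; either member's reaction energy is a difference between the separate, relaxed molecules of the two sides: right-hand side less left-hand side; two reaction energies within 1.0 kcal/mol of each other are too close to call; otherwise the more negative one is named as the lower.

At B3LYP-D3(BJ)/def2-SVP the trifluoromethyl member shows a reaction energy of -32.1 kcal/mol, the formyl member one of -33.2 kcal/mol; the difference comes to 1.1 kcal/mol, and the lower value belongs to the formyl member.

The reaction energies at ωB97M-V/def2-TZVP are -35.3 kcal/mol (the trifluoromethyl member) and -35.9 kcal/mol (the formyl member); with a difference of 0.6 kcal/mol no lower member is named.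

Subtracting the trifluoromethyl member's reaction energy from the formyl member's gives the energy of a formal exchange: the formyl member's reaction forwards, the trifluoromethyl member's backwards.

Between B3LYP-D3(BJ)/def2-SVP and ωB97M-V/def2-TZVP the shifts in reaction energy are -3.2 kcal/mol for the trifluoromethyl member, -2.7 kcal/mol for the formyl member; that takes the difference from -1.1 kcal/mol to -0.6 kcal/mol: a change of 0.5 kcal/mol.

For 416 counted pairs from 385 reactions of the class, one reaction energy shifts by 3.1 kcal/mol and a pair's difference by 0.2 kcal/mol (median sizes); in eight pairs out of ten the difference changes by 0.5 kcal/mol at most; a lower member can be named at B3LYP-D3(BJ)/def2-SVP in 191 pairs: at ωB97M-V/def2-TZVP the same member is lower in 168, the other in none, and the call is too close in 23; this pair was itself counted for the class.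

If a further pair from the class is to be judged, the difference at B3LYP-D3(BJ)/def2-SVP serves as the estimate at ωB97M-V/def2-TZVP, to within 0.5 kcal/mol eight times out of ten; the lower member stays the lower in 168 of 191 pairs that can be ranked; a difference changes by 0.2 kcal/mol in the median, a reaction energy on its own shifts by 3.1 kcal/mol: at least twice as much; agreement between the two settings is counted; the accuracy of either level is a separate matter.

This pair: a change of 0.5 kcal/mol in the difference, within the 0.5 kcal/mol that covers eight pairs in ten; at B3LYP-D3(BJ)/def2-SVP the lower reaction energy belongs to the formyl member; at ωB97M-V/def2-TZVP the call is too close.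

How often such an estimate holds was counted on some computed cases of the class; for further cases it may hold less often.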